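A: Start with what changes in this step. `[Pd+:5](<-[P:4](C)(C)C)([CH2:6][CH2:1]c1ccc(cc1)/C(N(C)C)=C1/C(N(N=C1C)c1ccccc1)=O)<-[P:3](C)(C)C>>[PdH+:5]<-1(<-[CH2:6]=[CH:1]1c1ccc(/C(=C2\C(=NN(C2=O)c2ccccc2)C)N(C)C)cc1)(<-[P:4](C)(C)C)<-[P:3](C)(C)C`

B: By the drawing, Pd5-H1 forms, and C1-H1 breaks; C1 joins Pd5 as part of the bound alkene.

A: And the family of the step?

B: In kind, the step is a beta-hydride elimination at cationic palladium.

A: Where do the geometries and energies come from?

B: Both geometries and energies rest on a neural network potential named OrbMol v2.

A: What does Pd5 hold?

B: The ligands on Pd5 at the start include two trimethylphosphine ligands. The remaining group is an alkyl chain: Pd5 holds C6, C6 holds C1, and C1 holds H1 and a benzene ring. At its opposite end that ring carries a carbon with a dimethylamino group, joined by a double bond to a five-membered pyrazolone ring with a phenyl group on nitrogen.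

A: The drawing omits it, but at the start H1 and C1 are already held by Pd5, an agostic contact. On Pd5, C6 lies opposite P4 at the start and the former H1 opposite P3 at the end; forms with the ligands rearranged were not computed.

B: The complex bears one positive charge overall, with no counterion. This is one step of the cycle, from a complex taken as already formed. The pyrazolone unit keeps all its bonds from one side of the step to the other.

A: Tell me the forecaster's reasoning.

B: The forecaster saw the drawing, the kind of step and a note on the starting form, and no number. It reasoned that the contact between H1, C1 and Pd5 had already paid much of the cost of bringing the carbon-hydrogen bond to the metal, leaving only a short slide of H1 onto Pd5 and a small barrier. It took the phosphines for strong donors that helped the cationic metal cleave that bond, yet it disliked the new hydride sitting across from P3 and judged the product less stable than the start on that account. It gave the aryl group on C1 a little help from the emerging alkene, set against a poor fit for that group in a side-on hold on a crowded metal, and it dismissed the distant pyrazolone enamine unit as nearly irrelevant to the core. It settled on a mildly uphill step. An uphill step, it reasoned, put the saddle point late, beside the hydride-alkene product, with Pd5-H1 nearly formed and C1-H1 substantially broken.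

A: Now the calculation. OrbMol v2 imitates ωB97M-V/def2-TZVPD, and a small network trained at this level on like steps corrected its electronic energies.

B: Those corrected numbers carry the whole comparison below.

A: Gas-phase electronic energy is meant, counted from the starting form.

B: The search located a saddle point 4.1 kcal/mol above the start.

A: The path started from one starting conformer.

B: For the barrier the forecast was 6.5 kcal/mol, 2.4 kcal/mol too high.

A: And the overall balance?

B: The end lies 2.3 kcal/mol above the start. On the end minus the start the forecaster gave 4.5 kcal/mol, which is 2.2 kcal/mol too high.

A: How firm are these energies?

B: One barrier of the step, forward or back, lies near the method's error. Zero-point energy is missing from the electronic energies, while a hydrogen moves in this step.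

A: Turn to the geometry, with the hydrogen on the metal.

B: Pd5-H1 is 1.58 Å in the transition state and 1.55 Å at the end. The guess of 1.65 Å for Pd5-H1 in the transition state lay 0.07 Å too long.

A: And the bond it leaves?

B: C1-H1 goes from 1.19 Å at the start to 1.69 Å at the transition state. On C1-H1 in the transition state the forecaster named 1.47 Å, which is 0.22 Å too short.

A: What does the carbon frame do?

B: Pd5-C1 is 2.33 Å at the start and 2.29 Å in the transition structure. At the transition state Pd5-C6 comes to 2.16 Å; it is 2.03 Å at the start and 2.31 Å at the end. C6-C1 runs from 1.49 Å at the start to 1.41 Å at the transition state and to 1.36 Å at the end.

A: And the phosphines?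

B: Pd5-P3 moves from 2.26 Å at the start to 2.34 Å in the transition state and to 2.40 Å at the end. Pd5-P4 is 2.31 Å in the transition state, against 2.37 Å at the start and 2.27 Å at the end.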